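`C=C/[CH:9]=[N+:6](/C)[O-:2].C/[N:8]=[CH:3]/CC(F)(F)F`

Two bonds have to be made, C9-N8 and O2-C3. Nothing on the drawing is fully lost in exchange: C9-N6 drops to a single bond, and N8-C3 drops to a single bond. The whole change as drawn is `C=C/[CH:9]=[N+:6](/C)[O-:2].C/[N:8]=[CH:3]/CC(F)(F)F>>C=C[C@H:9]1[N:6](C)[O:2][C@@H:3](CC(F)(F)F)[N:8]1C`.

As drawn, from left to right, this step is a 1,3-dipolar cycloaddition of a nitrone to an imine.

Read the drawing first, and grant it nothing beyond what it shows. In the first partner, N6 carries a formal positive charge and O2 a formal negative one. N6 also bears a methyl group, and C9 bears a vinyl group. In the second partner, N8 bears a methyl group, and C3 bears a methylene group that leads on to the trifluoromethyl group. O2 is bonded to N6 on both sides of the arrow. The product is drawn as a ring of five atoms, running C9, N6, O2, C3, N8 and back to C9, and neither formal charge remains in it. The vinyl group stands on C9 on both sides of the arrow. The product has a defined configuration at C9 and at C3.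

A sceptic wants the terms fixed. Here, unless something else is named, barriers are counted from the complex of the two partners and given in electronic energy, in the gas phase, at B3LYP-D3(BJ)/def2-SVP. Likewise, the bond orders are of Wiberg's kind, in the IAO basis.

How far apart are C9 and N8 on the way up, and O2 and C3? In the calculation, 27% into the stretch of the path in which the bonds change, the electronic energy at B3LYP-D3(BJ)/def2-SVP in the gas phase stands at 12.7 kcal/mol above the complex of the two partners; C9-N8 is 2.36 Å long (bond order 0.11), O2-C3 is 2.28 Å long (0.14).

And how high does the path go for these atoms? The step carries a barrier of 20.6 kcal/mol above the complex of the two partners, in electronic energy at B3LYP-D3(BJ)/def2-SVP in the gas phase, and right beside it stands a barrier of 20.6 kcal/mol above the complex of the two partners, in electronic energy at ωB97M-V/def2-TZVP//B3LYP-D3(BJ)/def2-SVP in the gas phase.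

The reacting atoms form a ring of five atoms in the transition state, and its shape is endo, with the methyl group on N8 pointing to the side of N6. Where does that transition state lie? The transition state comes at 56% of the stretch of the path in which the bonds change. Judged by how far the bond changes have come at the transition state, 44% on average (under 40% early, over 60% late), the transition state is central; the per cent of the stretch says where it lies on the way, which is another measure. Along the path the bonds change in one stage.

Now C9 and N8, and O2 and C3, at the transition state: how far apart do they stand there? 56% into the stretch of the path in which the bonds change, the electronic energy at B3LYP-D3(BJ)/def2-SVP in the gas phase stands at 20.6 kcal/mol above the complex of the two partners; C9-N8 is 1.95 Å long (bond order 0.45), O2-C3 is 2.03 Å long (0.39).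

In the calculation, at 56% of that stretch the path is not yet at its end: the energy there lies 27.1 kcal/mol above the minimum at the product end of the path. The calculation gives a -6.5 kcal/mol reaction energy between the minima at the two ends of the path, in electronic energy at B3LYP-D3(BJ)/def2-SVP in the gas phase.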